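`C[C:2]#[N+:6][CH2-:5].CC/[CH:4]=[CH:1]/C=O`

Take C2-C1 and C5-C4 in `C[C:2]#[N+:6][CH2-:5].CC/[CH:4]=[CH:1]/C=O>>CC[C@H:4]1[CH2:5][N:6]=[C:2](C)[C@@H:1]1C=O`: those are the two bonds you have to make. The step drawn here, read from left to right, is a 1,3-dipolar cycloaddition of a nitrile ylide to an alkene. What stands on the left? The nitrile ylide is the chain C2, N6, C5. C2 carries a methyl group and a triple bond to N6, N6 bears the formal positive charge, and C5 is a methylene end with the formal negative charge. Its partner is an aldehyde with a trans double bond between C1 and C4; C1 bears the formyl group, C4 an ethyl group, and each of the two has one hydrogen. And what has to break? As drawn, no pair of atoms comes apart: C1-C4 drops to a single bond, and C2 and N6 end up joined by a double bond. What stands on the right? You get one neutral molecule, a cyclic imine whose ring has five atoms, one of them nitrogen. C2, with its methyl group, is now the imine carbon and is bonded to C1. C5 is a ring methylene between N6 and C4. C1 and C4 are stereocentres, each with its configuration drawn.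

Each reaction energy is taken between the separate, relaxed molecules of the two sides; electronic energies in the gas phase are used throughout; one set of geometries, optimised at B3LYP-D3(BJ)/def2-SVP, serves both levels. For this step the calculation gives a reaction energy of -66.4 kcal/mol at B3LYP-D3(BJ)/def2-SVP and of -60.8 kcal/mol at B3LYP-D3(BJ)/def2-TZVP; that is a shift of +5.6 kcal/mol. In this class, with 262 steps counted, the median shift is +4.9 kcal/mol, with eight of ten between +4.1 kcal/mol and +5.8 kcal/mol; this step is among those counted and lies inside that span. Given a further step of the class, its reaction energy at B3LYP-D3(BJ)/def2-SVP plus 4.9 kcal/mol stands for the one at B3LYP-D3(BJ)/def2-TZVP, allowing 0.9 kcal/mol, that span's farthest reach from its median; the margin tells how well the one level can stand in for the other in this class, not how accurate either is. For this step the rule yields -66.4 kcal/mol plus 4.9 kcal/mol, that is -61.5 kcal/mol; at B3LYP-D3(BJ)/def2-TZVP the calculation gives -60.8 kcal/mol, a gap of 0.7 kcal/mol, inside the margin. B3LYP-D3(BJ)/def2-TZVP puts this step's reaction energy too high: on the same geometries ωB97M-V/def2-TZVP gives -73.2 kcal/mol.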